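`O=[C:1]1[O:6][CH2:3][C@H:9]1c1ccccn1>>O=[C:1]=[O:6].c1ccc([CH:9]=[CH2:3])nc1`

`N#CC[C@H:9]1[CH2:3][O:6][C:1]1=O>>N#CC[CH:9]=[CH2:3].O=[C:1]=[O:6]`

The pair shown is made of two reactions of a single class: each time, from left to right as drawn, a loss of carbon dioxide from a beta-lactone ([2+2] cycloreversion to an alkene).

Both the 2-pyridyl member and the cyanomethyl member have on the left-hand side a single molecule built on the same four-membered ring: the carbonyl carbon C1, then O6, then the methylene carbon C3, then C9, which closes back to C1. On the right-hand side of each stand two molecules: carbon dioxide, made of C1, O6 and the carbonyl oxygen, and an alkene made of C9 and C3, with C9 still carrying its group. Two ring bonds are gone on that side, and the ring with them: C9-C1 is lost, and C3-O6 is lost. The other two ring bonds change as well: C9-C3 rises to a double bond in the alkene, and O6-C1 rises to a double bond in carbon dioxide.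

The one group changed from member to member stands on C9. In the 2-pyridyl member it is a pyridine ring, joined to C9 through the ring carbon beside the nitrogen. In the cyanomethyl member it is a methylene carbon joined to C9, and this methylene carries the cyano group, one atom away from C9. On each side of each reaction the group sits directly on an atom whose bonds change: a ring carbon on the left, an alkene carbon on the right.

The four numbers rest on the structures optimised at B3LYP-D3(BJ)/def2-SVP, on which the harmonic frequencies are computed at the same level; the reaction energies compared come from the single level B3LYP-D3(BJ)/def2-SVP, for the gas phase; two reaction energies within 1.0 kcal/mol of each other are too close to call; otherwise the more negative one is named as the lower; right-hand side less left-hand side, taken between the separate, relaxed molecules of the two sides: that is either member's reaction energy; the conditions behind a free energy are an ideal gas at 1 atm for each molecule, and 298.15 K; one molecule ends as two in both reactions: translation and rotation are gained at the cost of vibration, a gain of entropy that the free energy counts and the electronic energy does not.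

Taken in electronic energy, the reaction energy is -13.0 kcal/mol in the 2-pyridyl member's case and -11.9 kcal/mol in the cyanomethyl member's: a difference of 1.1 kcal/mol, and the 2-pyridyl member lies lower.

For the reaction energy in free energy the calculation returns -26.3 kcal/mol for the 2-pyridyl member and -25.6 kcal/mol for the cyanomethyl member; with a difference of 0.7 kcal/mol no lower member is named.

Subtracting the 2-pyridyl member's reaction energy from the cyanomethyl member's gives the energy of a formal exchange: the cyanomethyl member's reaction forwards, the 2-pyridyl member's backwards.

On going from electronic energy to free energy the reaction energy of the 2-pyridyl member shifts by -13.3 kcal/mol, the one of the cyanomethyl member by -13.7 kcal/mol; that takes the difference from +1.1 kcal/mol to +0.7 kcal/mol: a change of 0.4 kcal/mol.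

From 106 reactions of this class 196 pairs were formed and counted: this change of the kind of energy shifts a reaction energy by 13.7 kcal/mol and the difference within a pair by 0.4 kcal/mol, median sizes; in eight pairs out of ten the difference changes by at most 0.7 kcal/mol; a lower member can be named in electronic energy in 140 pairs: in free energy the same member is lower in 133, the other in none, and the call is too close in 7; this pair was itself counted for the class.

Given a further pair from this class, carry the difference in electronic energy over unchanged; eight times out of ten the difference in free energy lies within 0.7 kcal/mol of that; the ranking is kept in 133 of 140 ranked pairs; single reaction energies are shifted at least twice as much, 13.7 kcal/mol against 0.4 kcal/mol in the median; agreement between the two settings is counted; the accuracy of the harmonic treatment is a separate matter.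

The rule, applied to this pair, misses by 0.4 kcal/mol, within the 0.7 kcal/mol allowed; the 2-pyridyl member lies lower in electronic energy, while in free energy no lower member can be named.

How often such an estimate holds was counted on some computed cases of the class; for further cases it may hold less often.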